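Take the two structures as drawn and read off what sits on the atoms that react: `CC[C:7](=[O:3])/[C:6](C(F)F)=[C:9](/C)[O:8][SiH:5](C)C>>CC/[C:7]([O:3][SiH:5](C)C)=[C:6](\C(F)F)[C:9](C)=[O:8]`.

The step drawn here, read from left to right, is a 1,5-shift of a silyl group between the two oxygens of a silyl enol ether of a 1,3-dicarbonyl compound.

What do you find on the left? C7 is a carbonyl carbon: it bears O3 through a double bond, an ethyl group and C6. C6 carries a difluoromethyl group, with two fluorines and one hydrogen on its carbon, and a double bond joins it to C9. C9 carries a methyl group and O8. And O8? It bears Si5, and Si5 carries one hydrogen and two methyl groups. The reactant therefore has a ketone end at C7 and a silyl enol ether end at C9, with C6 between them. The two ends also differ in their carbon group: ethyl at C7, methyl at C9.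

Now follow the chain of reacting atoms in the reactant: O3 to C7, C7 to C6, C6 to C9, C9 to O8, O8 to Si5. That is six atoms and five bonds, with Si5 at one end, O3 at the other, and no bond drawn between those two.

Which bonds change? Start at silicon. O3-Si5 forms and O8-Si5 breaks, while Si5 keeps its hydrogen and its two methyl groups. What happens along the chain? O3-C7 drops to a single bond and C9-O8 rises to a double bond. C7-C6 rises to a double bond and C6-C9 drops to a single bond. The difluoromethyl group stays on C6, the ethyl group on C7 and the methyl group on C9.

What is new in the product? The ketone now stands at C9, and the silyl enol ether now stands at C7.

Both barriers count from the reactant at its lowest located minimum, at B3LYP-D3(BJ)/def2-SVP, with geometries and harmonic frequencies of that level, as an ideal gas at 298.15 K and 1 atm; in this class one molecule passes through the saddle point. A Gibbs free energy of activation adds to the electronic barrier the changes in zero-point energy, thermal enthalpy and, times minus the temperature, entropy. In electronic energy 5.7 kcal/mol, in free energy 7.4 kcal/mol: this reaction's correction comes to +1.7 kcal/mol. The entropy term alone comes to +2.4 kcal/mol: a single molecule keeps its translation and nearly all its rotation on the way to the saddle point. 106 reactions of the class are counted: their median correction is +1.2 kcal/mol, and four of five run from +0.4 kcal/mol to +2.2 kcal/mol; here it lies inside that range. Among these reactions a correction of +1.2 kcal/mol brought the electronic barrier to the one in free energy, within a margin of 1.0 kcal/mol, in at least four cases in five. Here: 5.7 kcal/mol plus 1.2 kcal/mol makes 6.9 kcal/mol, against 7.4 kcal/mol computed: 0.5 kcal/mol apart, inside the margin.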